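Start with the groups on and next to the reacting atoms, read straight off the drawing: `C[CH:9]=[N+:5]=[N-:2].C[C:1](C)=[CH:3]C=O>>C[C@H:9]1[N:5]=[N:2][C:1](C)(C)[C@@H:3]1C=O`. As drawn, from left to right, this step is a 1,3-dipolar cycloaddition of a diazo compound to an alkene. The left-hand molecule, `C[CH:9]=[N+:5]=[N-:2]`, is a chain of three reacting atoms: C9, N5 and N2. C9 carries one methyl group and one hydrogen and is double-bonded to N5. N5 stands in the middle of the chain with a formal plus charge, double-bonded to C9 and to N2. N2 is the open end, with a formal minus charge and no substituent. The right-hand molecule, `C[C:1](C)=[CH:3]C=O`, has its reacting double bond between C3 and C1. C1 carries two methyl groups and no hydrogen. C3 carries one hydrogen and an aldehyde group, and the aldehyde's carbon-oxygen double bond stays as drawn. Two bonds form: C9-C3 joins the carbon end of the chain to the aldehyde-bearing carbon, and N2-C1 joins the nitrogen end to the carbon with the two methyl groups. C9-N5 drops to a single bond, and C3-C1 drops to a single bond. N5-N2 is drawn as a double bond on each side of the arrow. New in the product, `C[C@H:9]1[N:5]=[N:2][C:1](C)(C)[C@@H:3]1C=O`, is a five-membered ring of C9, N5, N2, C1 and C3, with no formal charges. In it C9 bears the methyl group and a hydrogen, C3 the aldehyde group and a hydrogen, and C1 its two methyl groups. C9 and C3 are drawn as stereocentres. In the transition state of the calculation the reacting atoms form a ring of five atoms, and the aldehyde's carbonyl group is s-trans to the reacting C3-C1 double bond. Both barriers count from the separated molecules, at B3LYP-D3(BJ)/def2-SVP in the gas phase, with geometries and harmonic frequencies of that level; in this class two molecules meet at the saddle point. Vibrations keep half a quantum each even at absolute zero: the zero-point energy; its change on the way to the saddle point goes into the barrier. In electronic energy 9.4 kcal/mol, with zero-point energy 11.1 kcal/mol: this reaction's correction comes to +1.7 kcal/mol. In the 641 reactions counted for this class the median correction is +1.6 kcal/mol, four in five from +1.2 kcal/mol to +2.0 kcal/mol. Among these reactions a correction of +1.6 kcal/mol brought the electronic barrier to the one with zero-point energy, within a margin of 0.4 kcal/mol, in at least four cases in five. Here: 11.0 kcal/mol by the sum, 11.1 kcal/mol by the calculation: 0.1 kcal/mol apart, inside the margin.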